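`CC(C)(C)[C:6](/[CH:9]=[N:1]/C)=[N+:2]=[N-:5]`

A tert-butyl group sits on C6, the carbon of the diazo group, and the same carbon carries C9, an imine carbon that holds one hydrogen and is double-bonded to N1, which bears a methyl group. The reaction as drawn is `CC(C)(C)[C:6](/[CH:9]=[N:1]/C)=[N+:2]=[N-:5]>>CC(C)(C)[c:6]1[cH:9][n:1](C)[n:5][n:2]1`. Read from one end, the chain runs N1, C9, C6, N2, N5: five atoms in a row, with the formal plus charge on N2 and the formal minus charge on the terminal N5. Both ends of this chain are nitrogen, and a bond between them closes a ring. The drawn product has that ring, a five-membered triazole of two carbons and three nitrogens. Nothing leaves, so reactant and product are isomers: the tert-butyl group remains on C6, the methyl group remains on N1, and C9 keeps its hydrogen. In the product N5 stands between N1 and N2, and C9 stands between N1 and C6. The new bond must therefore be N1-N5. N1 then has three neighbours, namely C9, N5 and the methyl carbon, and N1-C9 drops to a single bond. C9-C6, drawn as a single bond in the reactant, gains double-bond character, and C6-N2 drops to a single bond. The drawn product carries no formal charges.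

No structure was relaxed in a solvent: each number there rests on single points at the gas-phase geometries and is set against the gas phase; energies are electronic, at B3LYP-D3(BJ)/def2-SVP, the barrier counted from the minimum at the reactant end of the path; 0.5 kcal/mol or less counts as about the same. The calculation finds a barrier of 7.4 kcal/mol in the gas phase for this closure of the chain. One end of the path is the open chain of `C/[N:1]=[CH:9]/[C:6](=[N+:2]=[N-:5])C(C)(C)C`, and the other is the ring of `C[n:1]1[cH:9][c:6](C(C)(C)C)[n:2][n:5]1`. With the conductor-like model, acetonitrile raises the barrier by 0.3 kcal/mol; toluene raises it by 0.2 kcal/mol: both count as about the same as in the gas phase. With SMD, acetonitrile lowers the barrier by 0.1 kcal/mol; toluene lowers it by 0.4 kcal/mol: both count as about the same as in the gas phase. The two continuum models part most for toluene: SMD gives a barrier 0.6 kcal/mol lower than the conductor-like model. Charges are IAO charges. The labelled atoms are the diazo carbon C6, its two nitrogens N2 and N5, the imine carbon C9 and the imine nitrogen N1, and at them N1-N5 forms, C9-C6 gains double-bond character and N1-C9 and C6-N2 drop to single bonds, while N2-N5 stands as a bond between two nitrogens at both ends of the path. Signs aside, the labelled atoms bear 0.26 e less charge at the transition state than at the reactant end of the path. Of every 100 steps computed alike whose labelled atoms bear over 0.10 e less charge, signs aside, at the transition state, acetonitrile in the conductor-like model lowers the barrier in 31, leaves it about the same in 36 and raises it in 33: this step is one of the 36 with about the same barrier; in SMD acetonitrile leaves this step's barrier about the same.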